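`C/[CH:11]=[C:13](/C)[CH:5]=[C:3]=N.[H][H]>>[H]/N=[C:3]1/[CH2:5][C:13]1(C)[CH2:11]C` is the first reaction, and `N[C:4](O)=[O:2].C=[CH:12][O:6]C>>C=[CH:12][O:2][C:4](N)(O)[O:6]C` is the second. How do the barriers of the ketenimine taking up hydrogen and of carbamic acid taking over the vinyl group of methyl vinyl ether stand to each other, in electronic energy and in free energy?

I start with the first reaction. The carbon partner is a ketenimine with six carbons and one nitrogen. I read the chain from the nitrogen end. The nitrogen carries one hydrogen and a double bond to C3. C3 carries a further double bond, to C5. C5 carries one hydrogen and a single bond to C13. C13 carries a methyl group and a double bond to C11. C11 carries one hydrogen and a methyl group. So this is an alkene joined through a single bond to a ketenimine. The other reactant is plain dihydrogen, Ha bonded to Hb.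

Now the changes, one at a time. Ha-Hb breaks. C5-Ha forms. C11-Hb forms. C13-C3 forms, and a ring closes. I count that ring: C3, C5 and C13, three carbons. C5-C3 drops to a single bond. C13-C11 drops to a single bond. The bond from C3 to nitrogen stays double, and the nitrogen keeps its hydrogen. That makes three bonds that form and one that breaks. At the transition state the reacting atoms form a ring of six atoms.

What stands at the end? A cyclopropane ring with an imine at C3. C5 is now a ring methylene, with Ha as one of its two hydrogens. C13 is a ring carbon with four carbon neighbours: C3, C5, its methyl group and C11. C11 and its methyl group now make up an ethyl group, with Hb on C11. The reactants hold no ring, and the dihydrogen is gone.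

Now the second reaction. Carbamic acid has C4 at its centre. C4 bears an amino group, a hydroxyl group and a double bond to O2. Methyl vinyl ether has O6 between a methyl group and a vinyl group, and C12 is the vinyl carbon bonded to O6. The other end of the vinyl group is a methylene carbon that carries no label.

The changes again, one at a time. O6-C4 forms. C12-O2 forms. C12-O6 breaks. C4-O2 drops to a single bond. Two bonds form and one breaks. At the transition state the reacting atoms form a ring of four atoms.

The end of this one reads plainly. The vinyl group has changed its oxygen: it is bonded to O2 now. O6 keeps its methyl group and is bonded to C4. The amino and hydroxyl groups stay on C4, and the carbon-carbon double bond of the vinyl group stays too. C4 carries four single bonds, to nitrogen, the hydroxyl oxygen, O2 and O6. The carbonyl group of the acid is gone. No ring stands in this product.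

I put the two drawings next to each other. Nothing leaves in either reaction: every atom on the left stands again on the right. No formal charge appears in either drawing. Each reaction turns a double bond into a single bond, and each has its reacting atoms in a closed ring at the transition state. The ends look different: a three-membered carbon ring in the first reaction, an open chain in the second. The lists look different too. Every bond that forms or breaks in the second reaction joins carbon to oxygen. The list of the first reaction holds two carbon-hydrogen bonds, a carbon-carbon bond and the bond of dihydrogen. The groups and the atoms differ in much else as well. Looking over both lists of bonds, I note that one or more of the bonds that form or break in the first reaction end at a hydrogen atom, in the second reaction none does; both start from two molecules and end as one; the two are paired because their electronic barriers lie within 5.0 kcal/mol, their heavy atoms within three, they share no molecule and are not of one class.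

Each barrier is counted from the separated molecules; all stand at ωB97M-V/def2-TZVP on geometries from B3LYP-D3(BJ)/def2-SVP in the gas phase. Zero-point and thermal terms come from a frequency calculation at B3LYP-D3(BJ)/def2-SVP, at 298.15 K.

For the first reaction, in kcal/mol: 75.2 in electronic energy, 77.0 with zero-point energy, 74.9 as an enthalpy, 84.4 as a free energy (harmonic, 1 atm), 82.4 as a free energy (low modes after Grimme, 1 M).

The second reaction's barrier in kcal/mol: electronic energy 75.4; with zero-point energy 75.0; enthalpy 74.3; free energy (harmonic, 1 atm) 87.6; free energy (low modes after Grimme, 1 M) 85.9.

At 298.15 K a move of the standard state from 1 atm to 1 M takes 1.9 kcal/mol (RT ln 24.46) off both free-energy barriers: two molecules become one saddle point in each reaction. Apart from the standard state, the last step moves the first reaction's barrier by -0.1 and the second's by +0.2 kcal/mol: the low modes' treatment after Grimme.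

In electronic energy the two barriers lie within 1.0 kcal/mol of each other; in free energy (low modes after Grimme, 1 M) the second reaction's is the higher by 3.5 kcal/mol. Zero-point energy gives +2.2, the step to enthalpy -1.4, the step to free energy -3.8 and the last step -0.3 kcal/mol to the first reaction's barrier less the second's: in sum -3.3 kcal/mol, from -0.2 kcal/mol in electronic energy to -3.5 kcal/mol in free energy (low modes after Grimme, 1 M); a plus raises the first reaction's barrier against the second's. Of the four steps the step to free energy moves the gap most; among pairs of this kind (a hydrogen at the changing bonds in one reaction alone; both from two molecules to one) chosen as this one is, computed alike, in which one step leads at all, it is that step in 42 of every 100; what the step to free energy gives, zero-point energy takes back in part. From enthalpy to free energy (harmonic, 1 atm) the second reaction's barrier shifts by +13.3 and the first reaction's by +9.5 kcal/mol; 3.8 kcal/mol lies between the two steps, and the higher one is the second reaction's. The first reaction: translation +8.3, rotation +1.0, vibrations +0.2 kcal/mol: together the step of +9.5 kcal/mol from enthalpy to free energy (harmonic, 1 atm). The second reaction: translation +10.7, rotation +5.8, vibrations -3.2 kcal/mol: together the step of +13.3 kcal/mol from enthalpy to free energy (harmonic, 1 atm). The gap between the two steps comes from the motion of whole molecules (translation and rotation), 7.2 kcal/mol; 3.4 kcal/mol of it is taken back by the vibrations; the larger of the two differences comes from the motion of whole molecules in 82 of 100 pairs of this kind in which this step leads. In 67 of 100 pairs of this kind the zero-point step is the lower where a hydrogen is among the atoms whose bonds form or break; in this pair it is the other way round; here every pair of the kind is counted, whichever step leads, and only the two zero-point steps are compared.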